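`N[CH:3](NN[CH:2]=[O:1])[OH:4]`

The bonds that change lie in a ring of six reacting atoms at the saddle point: O1, C2, H3, C3, O4 and H4. The reactant `N[CH:3](NN[CH:2]=[O:1])[OH:4]` carries, on C3, both a hydrogen, H3, and a hydroxyl group whose oxygen is O4 and whose hydrogen is H4. At the other end of the hydrazine link stands a formyl group, C2 with its doubly bonded O1. In the product `N[C:3](NN[CH2:2][OH:1])=[O:4]` the two ends have exchanged their roles. Two bonds break, C3-H3 and O4-H4. Two bonds form, C2-H3 and O1-H4. The bond C3-O4 rises to a double bond, and the bond C2-O1 drops to a single bond. The step is thus a double hydrogen transfer within one molecule: one hydrogen passes from carbon to carbon, the other from oxygen to oxygen, and the carbonyl group moves from one side of the nitrogen-nitrogen link to the other.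

The saddle point and the minima on both sides were optimised at B3LYP-D3(BJ)/def2-SVP in the gas phase; the other levels treated below are single points on those structures. Two questions are open for this case. How high is the barrier of such a double transfer? And how much does the number depend on the level at which it is evaluated?

A convention is needed before any energy is quoted: barriers are counted from the minimum at the reactant end of the path; unless something else is named they are given in electronic energy, in the gas phase, at B3LYP-D3(BJ)/def2-SVP.

As to the height, keeping the structures of the saddle point and of the minima on both sides as B3LYP-D3(BJ)/def2-SVP gave them, the barrier in electronic energy above the minimum at the reactant end of the path in the gas phase is 52.1 kcal/mol at B3LYP-D3(BJ)/def2-SVP, 53.0 kcal/mol at B3LYP/def2-SVP and 57.9 kcal/mol at M06-2X/def2-TZVP.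

The reaction energies deserve a separate word, as reactant and product hold the same kinds of group in exchanged positions. The geometry's own level yields a reaction energy in electronic energy between the minima at the two ends of the path at B3LYP-D3(BJ)/def2-SVP in the gas phase that comes to -2.7 kcal/mol. Next stands a reaction energy in electronic energy between the minima at the two ends of the path at B3LYP/def2-SVP//B3LYP-D3(BJ)/def2-SVP in the gas phase that comes to -2.9 kcal/mol. The third level returns a reaction energy in electronic energy between the minima at the two ends of the path at M06-2X/def2-TZVP//B3LYP-D3(BJ)/def2-SVP in the gas phase that comes to -2.6 kcal/mol.

There remain the shifts of the barrier against the geometry's own level, taken in the same order. For the nearer pair of names, going from B3LYP-D3(BJ)/def2-SVP to B3LYP/def2-SVP//B3LYP-D3(BJ)/def2-SVP, in electronic energy in the gas phase, moves the barrier, counted from the minimum at the reactant end of the path, by 0.8 kcal/mol, which counts as about the same. For the remaining level, going from B3LYP-D3(BJ)/def2-SVP to M06-2X/def2-TZVP//B3LYP-D3(BJ)/def2-SVP, in electronic energy in the gas phase, raises the barrier, counted from the minimum at the reactant end of the path, by 5.7 kcal/mol.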